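What can be trusted before any number arrives? Only the drawing: `CC[C:2](C)=[N+:8]=[N-:9].C[C:5]#[CH:6]>>CC[C@@:2]1(C)[N:8]=[N:9][C:5](C)=[CH:6]1`. The diazo carbon C2 carries an ethyl and a methyl group, and N8 and N9 are the other two atoms of the diazo unit. In the alkyne, C6 is the terminal carbon and bears a hydrogen, while C5 bears the group that varies: methyl in one member, cyclopropyl in the other. C2-C6 forms and N9-C5 forms, so a five-membered ring closes. The varied group sits directly on an atom that gains a bond.

What should that one change do? The forecaster reasoned that both groups would be mild alkyl groups, and it thought the question would rest on subtle effects. It reasoned that a cyclopropyl ring would donate through its bent bonds into the partial positive character building at C5. It thought a methyl group would give weaker donation. The forecaster judged that the ring's size would carry a minor penalty because the incoming partner at C5 would be the small terminal nitrogen. The forecaster concluded that the cyclopropyl member would have the lower barrier, and it expected a slight gap.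

Energies now need a convention: unless something else is named, an energy here is an electronic energy at ωB97M-V/def2-TZVP on geometries from B3LYP-D3(BJ)/def2-SVP in the gas phase, and a barrier is counted from the separated molecules. The blind forecast that the cyclopropyl member would have the lower barrier holds: the barrier in electronic energy above the separated molecules at ωB97M-V/def2-TZVP//B3LYP-D3(BJ)/def2-SVP in the gas phase for the methyl member, 13.4 kcal/mol, is higher than that for the cyclopropyl member, 11.7 kcal/mol. As for the size of the difference, the blind forecast of 1.2 kcal/mol for the gap by which the cyclopropyl member would lie below the other, both barriers taken in electronic energy above the separated molecules at ωB97M-V/def2-TZVP//B3LYP-D3(BJ)/def2-SVP in the gas phase, came out 0.5 kcal/mol too small, which counts as a hit. Put from one member to the other, the barrier in electronic energy above the separated molecules at ωB97M-V/def2-TZVP//B3LYP-D3(BJ)/def2-SVP in the gas phase of the cyclopropyl member lies 1.7 kcal/mol below that of the methyl member.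

Does a gap in energy leave a trace in the geometry? Each member's transition state has to be inspected bond by bond. The varied group stands on C5. The bond to ask about is N9-C5, and then C2-C6. How far each has come needs a yardstick: by bond order is meant the Wiberg bond order in the IAO basis, at B3LYP-D3(BJ)/def2-SVP. Set side by side, the two members are about the same in the C2-C6 distance, the N9-C5 distance, the share of its change in bond order that C2-C6 has made and the share of its change in bond order that N9-C5 has made, all at the transition state. Where on the path do these saddle points stand? The transition state is early in both members.

What of the far end of the step, the finished rings `CC[C@]1(C)C=C(C)N=N1` and `CC[C@]1(C)C=C(C2CC2)N=N1`? The reaction energy in electronic energy between the separate, relaxed molecules of the two sides at ωB97M-V/def2-TZVP//B3LYP-D3(BJ)/def2-SVP in the gas phase for the methyl member, -60.0 kcal/mol, and that for the cyclopropyl member, -60.1 kcal/mol, are about the same.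

A sceptic still asks whether the difference depends on the level used for the energies. The level of the geometries supplies the check: the barrier in electronic energy above the separated molecules at B3LYP-D3(BJ)/def2-SVP in the gas phase for the methyl member, 10.3 kcal/mol, is higher than that for the cyclopropyl member, 8.9 kcal/mol.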